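Student: How high is the barrier when `CC(N)(N)C1(C)N=N1` falls apart into `CC1=NN1` and `[H]/N=C(/C)N`, and what does the transition state look like?

Tutor: Let us begin where somebody with only the drawings would begin. The forecaster thought of a single cyclic fragmentation on seeing the structures. The forecaster pictured the hydrogen passing from the amino nitrogen to a ring nitrogen while the carbon-carbon link to the small ring gave way. Keep the labelled drawing beside you: `C[C:2]1([C:4](C)(N)[NH2:1])[N:6]=[N:7]1>>C[C:2]1=[N:7][NH:6]1.[H]/[N:1]=[C:4](/C)N`.

Read the bonds off that drawing. H1 sits on N1, one of the two amino nitrogens on C4. C4 is joined to C2, the carbon of the three-membered ring, and C2 carries both N6 and N7. In this step N1-H1 breaks. N6-H1 forms. C2-C4 breaks, so the molecule parts into two fragments. N1, C4, C2, N6 and H1 are the five atoms that make up the ring of the transition state.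

Now the reasoning toward the barrier. The forecaster reasoned that a carbon-carbon bond and a nitrogen-hydrogen bond would both have to be given up in one step. It thought that the forming bonds would repay only part of that cost at the saddle point. The forecaster held that the fragment built on C4 would be a comfortable place for electron density (a mistake, since its two amino groups are donors that stabilise positive charge instead), and that this would ease the cost somewhat. The forecaster judged the three-membered ring fragment to be a poor product, and it reasoned that this penalty would outweigh the help. A barrier toward the top of the range for such fragmentations was therefore expected.

Then the look of the saddle point. The forecaster assumed an energetically costly step, and it inferred that the transition state should look like the products. The hydrogen was expected to stand somewhat past the midpoint of its transfer. The breaking bond to H1 was guessed to be slightly longer than the forming one.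

Now to what the calculation gives, geometry first. As for the course of the path, the path runs in one stage. At the start the calculation gives an N1-H1 distance of 1.02 Å at the reactant end of the path and a C2-C4 distance of 1.55 Å. The saddle point then shows N6-H1 at 1.21 Å and N1-H1 at 1.33 Å and C2-C4 at 2.19 Å at the transition state. For the two bonds to the hydrogen, N6-H1 at the transition state, 1.21 Å, is shorter than N1-H1, 1.33 Å.

Lengths are one way to ask how far each bond has gone, and bond orders are another. A word on what these mean: charges are IAO charges and bond orders are Wiberg bond orders in the IAO basis, at B3LYP-D3(BJ)/def2-SVP. The calculation finds N6-H1 with a bond order of 0.53 at the transition state, N1-H1 with a bond order of 0.39 and C2-C4 with a bond order of 0.33. Set against the two ends of the path, on average the three forming and breaking bonds stand at 62% of their change in bond order. The three-membered ring itself shows C2-N7 with a bond order of 1.51 and N6-N7 with a bond order of 1.26. On the receiving nitrogen the calculation puts -0.10 e on N6 at the reactant end of the path and -0.28 e on N6 at the transition state.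

You asked about the height, and here an energy is needed. The convention comes once: unless something else is named, an energy here is an electronic energy at ωB97M-V/def2-TZVP on geometries from B3LYP-D3(BJ)/def2-SVP in the gas phase, and a barrier is counted from the minimum at the reactant end of the path. The calculation gives a 64.5 kcal/mol barrier in electronic energy above the minimum at the reactant end of the path at ωB97M-V/def2-TZVP//B3LYP-D3(BJ)/def2-SVP in the gas phase. For the two ends of the path it gives a reaction energy of 18.1 kcal/mol in electronic energy between the minima at the two ends of the path at ωB97M-V/def2-TZVP//B3LYP-D3(BJ)/def2-SVP in the gas phase. You may ask how the answer depends on the method, and on this one geometry the barrier in electronic energy above the minimum at the reactant end of the path in the gas phase comes to 54.0 kcal/mol at B3LYP-D3(BJ)/def2-SVP, 63.8 kcal/mol at M06-2X/def2-TZVP and 64.5 kcal/mol at ωB97M-V/def2-TZVP.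

That leaves the guesses, one by one. On the height: the blind forecast of 47.0 kcal/mol for the barrier in electronic energy above the minimum at the reactant end of the path at ωB97M-V/def2-TZVP//B3LYP-D3(BJ)/def2-SVP in the gas phase came out 17.5 kcal/mol too low. On the forming bond to the hydrogen: the blind forecast of 1.28 Å for N6-H1 at the transition state came out 0.07 Å too long, which counts as a hit. On the breaking bond to the hydrogen: the forecast of 1.33 Å for N1-H1 came out exactly right, which counts as a hit. On the place of the saddle point along the path: the blind forecast that the transition state would be late holds: the saddle point is late.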